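`C[N+:9](C)([O-:4])[CH2:6]/[CH:3]=[CH:2]/C1CC1>>C[N:9](C)[O:4][C@@H:2](C1CC1)[CH:3]=[CH2:6]`

`CCOC(=O)/[CH:2]=[CH:3]/[CH2:6][N+:9](C)(C)[O-:4]>>CCOC(=O)[C@H:2]([CH:3]=[CH2:6])[O:4][N:9](C)C`

Read from left to right, both reactions drawn here are of one class: each is a [2,3]-Meisenheimer rearrangement of an allylic amine oxide.

Same core in both: an allylic amine oxide. N9 carries two methyl groups, the formally negative O4 and the chain through C6, and the formal positive charge sits on N9. The chain runs C6, C3, C2, with a methylene at C6 and a double bond between C3 and C2. The cyclopropyl member and the ethoxycarbonyl member make the same bond changes: C2-O4 forms and C6-N9 breaks. C3-C6 rises to a double bond, and C2-C3 drops to a single bond. O4 stays on N9, so the chain ends up hanging from O4 through C2, the other end of the three-carbon unit.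

The one group that differs sits on C2, an atom that gains a bond. The cyclopropyl member's group is a three-membered carbon ring. It is joined to C2 through one ring carbon. The ethoxycarbonyl member's group is an ethyl ester, attached to C2 through its carbonyl carbon.

Both products are neutral: a dimethylamino nitrogen N9 bonded to O4, and O4 bonded to C2. C2 is now a stereocentre holding a hydrogen, the varied group and a terminal vinyl group made of C3 and C6.

At 1.0 kcal/mol or less a gap counts as too close to call; every barrier below is an electronic energy at B3LYP-D3(BJ)/def2-SVP; each structure is the one optimised in the gas phase, with the solvent model added by a single-point calculation; either member's barrier starts from the reactant at its lowest located minimum.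

In the gas phase the calculation gives 9.9 kcal/mol for the cyclopropyl member and 8.5 kcal/mol for the ethoxycarbonyl member; the ethoxycarbonyl member's is the lower by 1.4 kcal/mol.

The barriers in a conductor-like polarizable continuum model of acetonitrile are 14.9 kcal/mol for the cyclopropyl member and 12.9 kcal/mol for the ethoxycarbonyl member; between the two lies a gap of 2.0 kcal/mol, the ethoxycarbonyl member being the lower.

With the change of medium the cyclopropyl member's barrier moves by +5.0 kcal/mol and the ethoxycarbonyl member's by +4.4 kcal/mol; the ethoxycarbonyl member's barrier less the cyclopropyl member's makes a gap of -1.4 kcal/mol before the change and of -2.0 kcal/mol after, a move of 0.6 kcal/mol.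

Across 128 counted pairs of 81 reactions in this class, the sizes of the moves have these medians: 4.5 kcal/mol for a barrier, 0.8 kcal/mol for a gap; for eight of ten gaps the move is 1.3 kcal/mol or less; where the gap is called in the gas phase, in 64 pairs, the order holds in the conductor-like model of acetonitrile in 56, turns in none and is too close to call in 8; this pair is one of those counted.

As for a further pair of this class, the gap in the gas phase stands for the gap in the conductor-like model of acetonitrile, give or take 1.3 kcal/mol in eight cases of ten; the barriers themselves move at least twice as far: 4.5 kcal/mol in the median against 0.8 kcal/mol; these numbers are on the change of medium alone, not on how true the continuum model is.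

Here the gap moves by 0.6 kcal/mol, which is within the allowance of 1.3 kcal/mol; the ethoxycarbonyl member has the lower barrier in the gas phase and in the conductor-like model of acetonitrile alike: the order holds.

How often such an estimate holds was counted on some computed cases of the class; for further cases it may hold less often.

Outside that comparison, on the same geometries, the more reliable ωB97M-V/def2-TZVP gives gas-phase barriers of 20.1 kcal/mol for the cyclopropyl member and 20.5 kcal/mol for the ethoxycarbonyl member. By those values the two barriers are too close to rank. In acetonitrile, by the same solvent shifts as above, they become 25.1 kcal/mol for the cyclopropyl member and 24.9 kcal/mol for the ethoxycarbonyl member, so there the two barriers are too close to rank.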